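`FC(F)(F)/[CH:6]=[CH:1]/[CH:2]=[CH2:7].[CH2:3]=[CH2:8]`

How high is the barrier for adding ethylene to this diene, and what happens to it when the group on C6 is a 2-furyl ring in place of a trifluoromethyl group?

Let us go through it step by step, and take the drawing first. The diene `[CH2:7]=[CH:2]/[CH:1]=[CH:6]/C(F)(F)F` has a trifluoromethyl group on C6, and the diene `[CH2:7]=[CH:2]/[CH:1]=[CH:6]/c1ccco1` has a 2-furyl group on that same atom. The partner in both reactions is ethylene, which brings C3 and C8. C6 is one end of the diene and one of the atoms that takes on a new bond: C6-C8 forms. C7 is the other end, carries no group, and C7-C3 forms there. So the changed group sits directly on a reacting atom. C2-C1 rises to a double bond, while C7-C2 and C1-C6 each drop to a single bond, as does C3-C8. The reacting atoms form a ring of six atoms at the transition state.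

The forecaster reasoned that the 2-furyl ring would extend the conjugation of the diene and keep part of it at the transition state. The forecaster thought the trifluoromethyl group would offer no such stabilisation and would move the frontier orbitals of the diene the wrong way. The forecaster concluded that the 2-furyl member would have the lower barrier, and it guessed a size for the gap.

Now the barriers. Barriers are counted from the separated molecules; unless something else is named they are given in electronic energy, in the gas phase, at ωB97M-V/def2-TZVP//B3LYP-D3(BJ)/def2-SVP. The blind forecast that the 2-furyl member would have the lower barrier does not hold: the barrier in electronic energy above the separated molecules at ωB97M-V/def2-TZVP//B3LYP-D3(BJ)/def2-SVP in the gas phase for the 2-furyl member, 22.6 kcal/mol, is higher than that for the trifluoromethyl member, 20.8 kcal/mol. In the calculation, the barrier in electronic energy above the separated molecules at ωB97M-V/def2-TZVP//B3LYP-D3(BJ)/def2-SVP in the gas phase of the 2-furyl member lies 1.8 kcal/mol above that of the trifluoromethyl member. As for the size of that gap, the blind forecast of 2.5 kcal/mol for the gap by which the 2-furyl member would lie below the other, both barriers taken in electronic energy above the separated molecules at ωB97M-V/def2-TZVP//B3LYP-D3(BJ)/def2-SVP in the gas phase, came out 4.3 kcal/mol too large.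

Next, the two transition states. The change sits on C6, so begin with the new bond at that atom. C6-C8 at the transition state of the trifluoromethyl member, 2.30 Å, is shorter than that bond at the transition state of the 2-furyl member, 2.35 Å. Now go to the other end of the diene. C7-C3 at the transition state of the 2-furyl member, 2.16 Å, is shorter than that bond at the transition state of the trifluoromethyl member, 2.25 Å.

Distances are one way to follow a forming bond, and bond orders are another. By bond order is meant the Wiberg bond order in the IAO basis, at B3LYP-D3(BJ)/def2-SVP. On that measure, the mean share of their change in bond order that the two forming bonds have made at the transition state of the trifluoromethyl member, 34%, and that at the transition state of the 2-furyl member, 36%, are about the same. Within the trifluoromethyl member, C7-C3 and C6-C8 are about equally far along at the transition state of the trifluoromethyl member. Turning to how evenly the two new bonds change, the synchronicity at the transition state of the 2-furyl member, 0.87, is smaller than that at the transition state of the trifluoromethyl member, 0.96. For the place of the saddle point along the path, the transition state is early in both members.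

Where does each step end? The reaction energy in electronic energy between the separate, relaxed molecules of the two sides at ωB97M-V/def2-TZVP//B3LYP-D3(BJ)/def2-SVP in the gas phase for the 2-furyl member, -43.8 kcal/mol, is higher than that for the trifluoromethyl member, -50.1 kcal/mol.

And the C7-C3 distance at the transition state: how does it go along with the barrier?

In this pair the lower barrier in electronic energy above the separated molecules at ωB97M-V/def2-TZVP//B3LYP-D3(BJ)/def2-SVP in the gas phase goes with the longer C7-C3 distance at the transition state.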